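What the forecaster could see was the drawn structures, the bonds that change, the level, the medium and what was asked. Every number of the calculation lay out of its sight. The reaction as drawn is `C1CC1[N+:8](=[CH2:3])[O-:2].Clc1cccc([C:6]#[CH:9])c1>>Clc1cccc([C:6]2=[CH:9][CH2:3][N:8](C3CC3)[O:2]2)c1`. As drawn, from left to right, this step is a 1,3-dipolar cycloaddition of a nitrone to an alkyne. Partner A is `[CH2:3]=[N+:8]([O-:2])C1CC1`, which bears O2, C3 and N8, and partner B is `[CH:9]#[C:6]c1cccc(Cl)c1`, which bears C6 and C9.

In partner A, the nitrogen N8 carries the cyclopropyl ring, the oxygen O2 and the methylene carbon C3. In partner B, the carbon C6 carries the chlorophenyl group and the carbon C9 carries a hydrogen. Two bonds form, C3-C9 and O2-C6. The product holds a five-membered ring, with O2, C6, C9, C3 and N8 in that order around it. In this ring C3-N8 drops to a single bond, and the former triple bond C9-C6 ends as the ring double bond.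

The forecaster reasoned that the terminal carbon C9 would be the accessible and electrophilic end of the alkyne. The forecaster expected the unsubstituted carbon C3 to reach that end ahead of the oxygen. C6 should be hindered by its chlorophenyl group, and the oxygen end should close later for that reason. The forecaster thought that the same group would stabilize developing charge at C6 by conjugation. The forecaster concluded that C3-C9 would be clearly shorter than O2-C6 at the transition state.

The forecaster argued that alkynes should be less willing partners than alkenes because the linear triple bond would have to bend. It reasoned that the product ring would gain little new stabilization. The forecaster assumed that the free energy would also carry an entropic cost. The barrier from the loosely bound complex was thought to be set by these costs. It pictured both new bonds as still long at the transition state. The forecaster judged that the triple bond and the chlorophenyl ring would be only partly perturbed there. The forecaster concluded that the transition state would be central.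

Two questions about the saddle point come before any energy: how long the new bonds are, and how far their bond orders have moved. The optimised structure has C3-C9 measuring 2.07 Å at the transition state. The forecast of 2.18 Å for C3-C9 was 0.11 Å too long, which counts as a hit. The other new bond appears with O2-C6 measuring 2.34 Å. The forecast of 2.42 Å for O2-C6 was 0.08 Å too long, which counts as a hit. The product ring has C3-C9 measuring 1.50 Å at the product end of the path and O2-C6 measuring 1.37 Å.

Now the bond orders. Charges are IAO charges and bond orders are Wiberg bond orders in the IAO basis, at B3LYP-D3(BJ)/def2-SVP. The two new bonds carry a bond order of 0.41 for C3-C9 at the transition state and a bond order of 0.22 for O2-C6. The frameworks of the partners show a bond order of 1.35 for C3-N8, a bond order of 2.45 for C9-C6 and a bond order of 1.27 for N8-O2. C3-C9 has made 40% of its change in bond order, and O2-C6 has made 21% of its change in bond order. At the transition state, O2-C6 is less advanced than C3-C9. The two forming bonds have made 30% of their change in bond order on average at the transition state. The blind forecast that the transition state would be central does not hold: the transition state is early.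

The energy side of the step remains. Energies are given in free energy (harmonic, 1 atm) at ωB97M-V/def2-TZVP//B3LYP-D3(BJ)/def2-SVP in the gas phase and a barrier is counted from the complex of the two partners, unless something else is named. What do the frontier orbitals of the two partners look like? The occupied ones are the HOMO of partner A at -6.1 eV at B3LYP-D3(BJ)/def2-SVP and the HOMO of partner B at -6.7 eV at B3LYP-D3(BJ)/def2-SVP. The empty ones are the LUMO of partner A at -0.7 eV at B3LYP-D3(BJ)/def2-SVP and the LUMO of partner B at -1.4 eV at B3LYP-D3(BJ)/def2-SVP. The gap from the HOMO of partner B to the LUMO of partner A at B3LYP-D3(BJ)/def2-SVP, 6.0 eV, is larger than the gap from the HOMO of partner A to the LUMO of partner B at B3LYP-D3(BJ)/def2-SVP, 4.8 eV. Charge moves in one direction at the saddle point: partner A has given up 0.06 e of charge at the transition state, and partner B has taken up 0.06 e of charge at the transition state.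

What does it cost to bring the partners into shape, and what do they return to each other? The electronic distortion energy of partner A at B3LYP-D3(BJ)/def2-SVP in the gas phase, 11.3 kcal/mol, is larger than that of partner B, 9.0 kcal/mol. Against this cost stands an electronic interaction energy of -13.7 kcal/mol between the two distorted partners at the transition state at B3LYP-D3(BJ)/def2-SVP in the gas phase. The path has a single stage. Its two ends are separated by a reaction energy of -37.8 kcal/mol between the minima at the two ends of the path, in free energy (harmonic, 1 atm) at ωB97M-V/def2-TZVP//B3LYP-D3(BJ)/def2-SVP in the gas phase.

How high is the climb? The profile opens with a 6.7 kcal/mol barrier above the separated molecules, in electronic energy at B3LYP-D3(BJ)/def2-SVP in the gas phase. The calculation gives a 20.5 kcal/mol barrier above the complex of the two partners, in free energy (harmonic, 1 atm) at ωB97M-V/def2-TZVP//B3LYP-D3(BJ)/def2-SVP in the gas phase. The blind forecast of 24.0 kcal/mol for the barrier in free energy (harmonic, 1 atm) above the complex of the two partners at ωB97M-V/def2-TZVP//B3LYP-D3(BJ)/def2-SVP in the gas phase was 3.5 kcal/mol too high.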